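The bonds to be made and broken can be read off the reaction `CO[C:3](C[CH:7](C)[CH2:9][OH:2])=[O:8]>>CO[C:3]1([OH:8])C[CH:7]1C.[O:2]=[CH2:9]`. C7-C3 and O8-H2 form; C7-C9 and O2-H2 break. Two further bonds change their order: C9-O2 rises to a double bond and C3-O8 drops to a single bond. In the reactant, C3 is the carbonyl carbon of a methyl ester, one methylene group separates it from C7, and C7 carries a methyl group and the hydroxymethyl arm made of C9 and O2. On the product side, C3, C7 and that methylene carbon make a three-membered ring. C3 now carries the methoxy group and a hydroxyl group on O8, and C9 with O2 leaves as formaldehyde.

At the saddle point the reacting atoms C3, O8, H2, O2, C9 and C7 form a ring of six atoms. That saddle point and the minima on both sides were optimised at B3LYP-D3(BJ)/def2-SVP, and each further level is a single point on those geometries. How high is the saddle point above the reactant end of the path, and how far does that number differ from level to level? Unless something else is named, an energy here is an electronic energy at B3LYP-D3(BJ)/def2-SVP in the gas phase, and a barrier is counted from the minimum at the reactant end of the path.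

Two further levels stand beside the geometry's own. For the first, set against B3LYP-D3(BJ)/def2-SVP, M06-2X/def2-TZVP//B3LYP-D3(BJ)/def2-SVP raises the barrier, counted from the minimum at the reactant end of the path, by 2.0 kcal/mol, both in electronic energy in the gas phase. For the second, set against B3LYP-D3(BJ)/def2-SVP, ωB97M-V/def2-TZVP//B3LYP-D3(BJ)/def2-SVP raises the barrier, counted from the minimum at the reactant end of the path, by 4.4 kcal/mol, both in electronic energy in the gas phase.

The barriers themselves come next, in the same order. The optimised structures carry a barrier of 73.1 kcal/mol in electronic energy above the minimum at the reactant end of the path at B3LYP-D3(BJ)/def2-SVP in the gas phase. The first single point yields a barrier of 75.1 kcal/mol in electronic energy above the minimum at the reactant end of the path at M06-2X/def2-TZVP//B3LYP-D3(BJ)/def2-SVP in the gas phase. The second single point gives a barrier of 77.5 kcal/mol in electronic energy above the minimum at the reactant end of the path at ωB97M-V/def2-TZVP//B3LYP-D3(BJ)/def2-SVP in the gas phase.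

What separates the two ends of the path? The calculation has a reaction energy of 49.6 kcal/mol in electronic energy between the minima at the two ends of the path at B3LYP-D3(BJ)/def2-SVP in the gas phase. The first single point yields a reaction energy of 49.4 kcal/mol in electronic energy between the minima at the two ends of the path at M06-2X/def2-TZVP//B3LYP-D3(BJ)/def2-SVP in the gas phase. The second single point gives a reaction energy of 50.3 kcal/mol in electronic energy between the minima at the two ends of the path at ωB97M-V/def2-TZVP//B3LYP-D3(BJ)/def2-SVP in the gas phase.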